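`O=c1o[cH:8][cH:6][cH:7][c:5]1C(F)(F)F.CO[C:1]#[C:9]C>>CO[C:1]1=[C:9](C)[C@@H:8]2OC(=O)[C@@:5]1(C(F)(F)F)[CH:7]=[CH:6]2`

`O=c1o[cH:8][cH:6][cH:7][c:5]1F.CO[C:1]#[C:9]C>>CO[C:1]1=[C:9](C)[C@H:8]2OC(=O)[C@:5]1(F)[CH:7]=[CH:6]2`

Each of the two reactions drawn here, read from left to right, is a Diels-Alder reaction of a 2-pyrone with an alkyne.

The trifluoromethyl member carries a trifluoromethyl group on C5 and the fluoro member a single fluorine atom there; everything else in the two drawings is alike, apart from the handedness of the products, which is arbitrary, as each reaction gives both enantiomers. Each pyrone is a six-membered ring with one ring oxygen and a carbonyl carbon beside it. The carbonyl carbon is bonded to C5, and the ring runs on through C7, C6 and C8 back to the ring oxygen; C7, C6 and C8 each carry a hydrogen. The partner in both reactions is one alkyne, with a triple bond between C1 and C9, a methoxy group on C1 and a methyl group on C9.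

Two bonds form: C5-C1 and C8-C9. No bond is drawn as breaking. C1-C9 drops to a double bond, C7-C6 rises to a double bond, and C5-C7 and C6-C8 drop to single bonds. The changed group sits directly on C5, one of the two pyrone atoms that gain a bond; C8, the other one, lies across the ring from it.

Each product is a bridged bicycle with C5 and C8 as bridgeheads. Three bridges of two atoms join them: the carbonyl carbon with the ring oxygen, C7 with C6, and C1 with C9. C5 ends up bonded to the changed group, the carbonyl carbon, C7 and C1.

Each structure is the one optimised in the gas phase, and the solvent model is laid on it by a single point; a gap is called only where it is larger than 1.0 kcal/mol; the zero of both barriers is the separated molecules; every barrier below is an electronic energy at B3LYP-D3(BJ)/def2-SVP.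

In the gas phase one finds a barrier of 15.3 kcal/mol for the trifluoromethyl member and of 16.1 kcal/mol for the fluoro member: 0.8 kcal/mol apart, and so too close to call.

For the trifluoromethyl member the barrier in a conductor-like polarizable continuum model of toluene is 15.8 kcal/mol, for the fluoro member it is 17.2 kcal/mol: the two lie 1.4 kcal/mol apart, and the trifluoromethyl member has the lower barrier.

With the change of medium the trifluoromethyl member's barrier moves by +0.5 kcal/mol and the fluoro member's by +1.1 kcal/mol: the gap (the fluoro member's barrier less the trifluoromethyl member's) goes from +0.8 kcal/mol to +1.4 kcal/mol and so moves by 0.6 kcal/mol.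

Among 533 counted pairs that 315 reactions of the class form, 0.7 kcal/mol is the median size of a barrier's move and 0.2 kcal/mol that of a gap's; eight of ten gaps move by 0.5 kcal/mol or less; the order that is called in the gas phase, in 344 pairs, stands in the conductor-like model of toluene in 320, is turned round in none and is too close to call in 24; this pair is among those counted.

For a further pair of this class, the estimate of the gap in the conductor-like model of toluene is the gap in the gas phase, to within 0.5 kcal/mol in eight cases of ten; a single barrier is another matter: its median move, 0.7 kcal/mol, is at least twice the gap's, 0.2 kcal/mol; none of these numbers says how accurate the continuum model is.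

Worked on this pair: a move of 0.6 kcal/mol, beyond the 0.5 kcal/mol that eight of ten keep; and an order that cannot be called in the gas phase is called in the conductor-like model of toluene: the lower barrier is the trifluoromethyl member's.

How often such an estimate holds was counted on some computed cases of the class; for further cases it may hold less often.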